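Question: for the addition of `C[C-:4]=[NH2+:8]` to `N[C:6]#[C:5]O`, how high is the barrier, how long are the two new bonds at the transition state, and where on the path does that transition state lie?

The forecaster could see the drawn structures, the list of bonds that change, and the level and medium asked for. It could see nothing that the calculation gave: neither an energy nor a distance nor a bond order. What the structures show is this. Partner A is `C[C-:4]=[NH2+:8]`, which bears C4, N8 and H8, and partner B is `N[C:6]#[C:5]O`, which bears C5 and C6. C4 carries a formal negative charge and a methyl group, and N8 next to it carries a formal positive charge and two hydrogens, one of them H8. In the alkyne, C5 bears the hydroxyl group and C6 the amino group. C5-C4 forms, C6-H8 forms and N8-H8 breaks, while the triple bond C5-C6 drops to a double bond. The reacting atoms C4, C5, C6, H8 and N8 make a ring of five atoms at the transition state, and the product `[H]/N=C(C)/C(O)=C/N` is drawn without formal charges.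

From this the forecaster reasoned that the step should release a great deal of energy, since it thought that a species with separated charges pays heavily for them in the gas phase. It reasoned that closing two covalent bonds would remove those charges. The forecaster judged C4 to be a potent nucleophile. It thought that the hydroxyl and amino groups would push electron density into the alkyne and would blunt its readiness to accept an attack, so that a barrier should remain. With so much energy to be released, the forecaster expected an early transition state. In it the carbon-carbon bond should still be long, and the proton should be only partly on its way to C6.

Now the geometry of the calculation. The saddle point shows lengths of 2.28 Å for C5-C4 and 1.88 Å for C6-H8 and 1.07 Å for N8-H8 at the transition state. For reference, the path begins with an N8-H8 distance of 1.03 Å at the reactant end of the path. It ends with a C5-C4 distance of 1.47 Å at the product end of the path and a C6-H8 distance of 1.09 Å. The saddle point has a single imaginary frequency of 327i cm-1. As for the motion in that mode, of the stretching of the three forming and breaking bonds in the imaginary mode, C5-C4 makes up 47%, and of the stretching of the three forming and breaking bonds in the imaginary mode, C6-H8 makes up 50%.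

How far have the bonds changed? A word on the measure: charges are IAO charges and bond orders are Wiberg bond orders in the IAO basis, at B3LYP-D3(BJ)/def2-SVP. By it, C5-C4 stands at 26% of its change in bond order at the transition state. For the proton, N8-H8 and C6-H8 are about equally far along at the transition state, and C6-H8 stands at 12% of its change in bond order at the transition state. Over the whole set, the three forming and breaking bonds have made 17% of their change in bond order on average. As for the course of the reaction, the path runs in one stage.

Which way does charge flow between the two molecules? The calculation finds that partner A has given up 0.17 e of charge at the transition state.

Then the energies, with their convention: barriers are counted from the separated molecules; unless something else is named they are given in electronic energy, in the gas phase, at M06-2X/def2-TZVP//B3LYP-D3(BJ)/def2-SVP. The calculation gives a barrier of 10.5 kcal/mol in electronic energy above the separated molecules at M06-2X/def2-TZVP//B3LYP-D3(BJ)/def2-SVP in the gas phase. The choice of functional matters on this geometry: on this one geometry the barrier in electronic energy above the separated molecules in the gas phase comes to 4.0 kcal/mol at B3LYP-D3(BJ)/def2-SVP, 9.7 kcal/mol at ωB97M-V/def2-TZVP and 10.5 kcal/mol at M06-2X/def2-TZVP. A split of the barrier into its parts is available too: the 4.9 kcal/mol of electronic energy to distort partner A, the 15.1 kcal/mol of electronic energy to distort partner B and the electronic interaction energy of -16.0 kcal/mol between them add up to the barrier of 4.0 kcal/mol in electronic energy above the separated molecules at B3LYP-D3(BJ)/def2-SVP in the gas phase.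

The verdicts, guess by guess. On the height of the climb: the blind forecast of 14.0 kcal/mol for the barrier in electronic energy above the separated molecules at M06-2X/def2-TZVP//B3LYP-D3(BJ)/def2-SVP in the gas phase came out 3.5 kcal/mol too high. On the carbon-carbon distance: the blind forecast of 2.25 Å for C5-C4 at the transition state came out 0.03 Å too short, which counts as a hit. On the distance from the proton to its new carbon: the forecast of 1.55 Å for C6-H8 came out 0.33 Å too short. On the place of the saddle point along the path: the blind forecast that the transition state would be early holds: this is an early transition state.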